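Let us put the drawing on the board: `O=CC[C:3](CC=O)=[O+:7][O-:6].CCCC[OH:8]>>CCCC[O:8][C:3](CC=O)(CC=O)[O:7][OH:6]`. C3 carries two identical arms, each a methylene group ending in an aldehyde group, and it has a double bond to O7. O7 bears the positive formal charge and is joined to O6, which bears the negative one. On the other side, O8 carries H8 and a straight butyl chain. The step drawn here, read from left to right, is an addition of the O-H bond of a single water or alcohol molecule across a carbonyl oxide, computed in the gas phase. Partner A is `O=CC[C:3](CC=O)=[O+:7][O-:6]`, which bears C3, O6 and O7, and partner B is `CCCC[OH:8]`, which bears H8 and O8.

Now we read across the arrow. In the product, C3 has four single bonds: one to each arm, one to O7 and one to O8. The former H8 now sits on O6, O8 links the butyl chain to C3, and the formal charges are gone. So C3-O8 forms, O6-H8 forms and O8-H8 breaks, while C3-O7 drops to a single bond. Two bonds form and one breaks, all in this one step.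

Let us fix our terms before we go on. By bond order is meant the Wiberg bond order in the IAO basis, by charge the IAO charge, at B3LYP-D3(BJ)/def2-SVP. We have three questions for the saddle point. How long are the reacting bonds there? How far has each of them come? And which partner gives electrons to the other?

The optimised structure has lengths of 1.99 Å for C3-O8 and 1.43 Å for O6-H8 and 1.08 Å for O8-H8 at the transition state. Now we take the bonds one at a time. C3-O8 stands at 35% of its change in bond order. Then we turn to the two bonds at H8: O6-H8 stands at 24% of its change in bond order, and O8-H8 stands at 23% of its change in bond order. At the transition state, O6-H8 and O8-H8 are about equally far along, and along the path O6-H8 and O8-H8 change together. On average the three forming and breaking bonds stand at 28% of their change in bond order at the transition state, and this is an early transition state. The path runs in one stage.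

What about the electrons? Partner B has given up 0.07 e of charge at the transition state, and partner A has taken up 0.07 e of charge at the transition state.

How high, then, is this saddle point? For the energies, energies are given in electronic energy at ωB97M-V/def2-TZVP//B3LYP-D3(BJ)/def2-SVP in the gas phase and a barrier is counted from the separated molecules, unless something else is named. The saddle point carries a -2.7 kcal/mol barrier in electronic energy above the separated molecules at ωB97M-V/def2-TZVP//B3LYP-D3(BJ)/def2-SVP in the gas phase. It also carries a 7.7 kcal/mol barrier in electronic energy above the complex of the two partners at ωB97M-V/def2-TZVP//B3LYP-D3(BJ)/def2-SVP in the gas phase. The minus sign means that the saddle point lies below the separated molecules, which first bind to a complex 10.4 kcal/mol below them.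

And where does the step end? It ends at `CCCCOC(CC=O)(CC=O)OO`, with a reaction energy that comes to -45.1 kcal/mol in electronic energy between the separate, relaxed molecules of the two sides at ωB97M-V/def2-TZVP//B3LYP-D3(BJ)/def2-SVP in the gas phase.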